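I write both down as drawn: `[H]/[N:9]=[NH+:7]/[CH2-:3].[H]/[O+]=[C:2](\[CH2-])[C:14](N)=O>>C=[C:2](O)[CH2:3][NH:7][NH:9][C:14](N)=O` for the first reaction and `[H]/[N:4]=[C:10](/C)[C:1](N(C)C)=[CH2:5].[H][H]>>CN(C)/[C:1]([CH3:5])=[C:10](\C)[NH2:4]` for the second reaction. Which has the higher barrier, the first reaction, where a charged nitrogen chain with a carbon end meets a charged fragment bearing an amide group, or the second reaction, where dihydrogen adds to an unsaturated imine, and is it the same reaction in electronic energy and in free energy?

I start with the first reaction. One reactant is a short chain of three heavy atoms: C3, N7 and N9. C3 is a methylene end with a formal minus charge. N7 bears a hydrogen and a formal plus charge. N9 bears a hydrogen and is double-bonded to N7. The other reactant is built around C2. C2 carries an oxygen with a hydrogen and a formal plus charge. It also carries a methylene with a formal minus charge. Its third neighbour is C14. C14 is the carbon of an amide group, with its oxygen and its amino group. Each reactant has two charged sites and is neutral overall.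

Now the product. It is an open chain. I walk along it: the methylene, C2 with a hydroxyl group, C3, N7, N9, C14. So C2 and C14 have parted, and the nitrogen chain stands between them. I commit to the bond list. The new bonds are C3-C2 and N9-C14. C14-C2 breaks. N9-N7 drops to a single bond, and so does the bond from C2 to its oxygen. At the transition state the reacting atoms C3, N7, N9, C14 and C2 form a ring of five atoms. What is new at the end? An enol unit: a carbon-carbon double bond from the methylene to C2, with the hydroxyl group on C2. C14 now stands between two nitrogens and keeps its carbonyl oxygen. The formal charges are gone.

On to the second reaction. The organic reactant is a chain of four heavy atoms: N4, C10, C1 and C5. N4 bears a hydrogen and is double-bonded to C10. C10 bears a methyl group. C1 bears a dimethylamino group and is double-bonded to C5, a methylene end. The other reactant is dihydrogen, with its atoms Ha and Hb.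

In the product, Hb sits on C5, which has become a methyl group. Ha sits on N4, which has become an amino group. I commit to this list too. The new bonds are C5-Hb and N4-Ha. Ha-Hb breaks. C10-N4 drops to a single bond. C5-C1 drops to a single bond. C1-C10 rises to a double bond. At the transition state the reacting atoms N4, C10, C1, C5, Hb and Ha form a ring of six atoms. The double bond now sits in the middle of the chain. One of its carbons carries the amino group, the other the dimethylamino group, and each carries a methyl group. Formal charges appear on neither side of this reaction.

Now I hold them side by side. Each reaction forms two bonds and breaks one. Each ends in a neutral product with no formal charge. The rings of reacting atoms differ in size. The first reaction starts from charged sites, and the second reaction starts from none. The first reaction carries oxygen in its changing region, and the second reaction carries a dimethylamino group beside it. Setting the two drawings next to each other, I note that one or more of the bonds that form or break in the second reaction end at a hydrogen atom, in the first reaction none does; both start from two molecules and end as one; the two are paired because their electronic barriers lie within 5.0 kcal/mol, their heavy atoms within three, they share no molecule and are not of one class. Back to the drawings for one more look. In the second reaction the hydrogens land at the two ends of the chain, on the nitrogen at one end and on the methylene at the other. In the first reaction the nitrogen chain ends up inside what was a carbon-carbon bond.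

Each barrier is counted from the separated molecules; all stand at ωB97M-V/def2-TZVP on geometries from B3LYP-D3(BJ)/def2-SVP in the gas phase. Zero-point and thermal terms come from a frequency calculation at B3LYP-D3(BJ)/def2-SVP, at 298.15 K. The first reaction's barrier in kcal/mol: electronic energy 44.2; with zero-point energy 45.4; enthalpy 44.3; free energy (harmonic, 1 atm) 58.6; free energy (low modes after Grimme, 1 M) 56.6. The second reaction's barrier in kcal/mol: electronic energy 45.3; with zero-point energy 48.5; enthalpy 46.3; free energy (harmonic, 1 atm) 56.0; free energy (low modes after Grimme, 1 M) 54.0. At 298.15 K a move of the standard state from 1 atm to 1 M takes 1.9 kcal/mol (RT ln 24.46) off both free-energy barriers: two molecules become one saddle point in each reaction. What is left of the last step once the standard state is set aside, -0.1 in the first reaction and -0.1 kcal/mol in the second, is the low modes' treatment after Grimme. The second reaction's barrier is the higher by 1.1 kcal/mol in electronic energy and the lower by 2.6 kcal/mol in free energy (low modes after Grimme, 1 M): the two have changed places. Zero-point energy changes the first reaction's barrier less the second's by -2.0, the step to enthalpy by +1.1, the step to free energy by +4.6 and the last step by 0.0 kcal/mol; a plus raises the first reaction's barrier against the second's. No other step moves the gap as far as the step to free energy does; among pairs of this kind (a hydrogen at the changing bonds in one reaction alone; both from two molecules to one) chosen as this one is, computed alike, in which one step leads at all, it is that step in 42 of every 100; the parts of the step to free energy and of zero-point energy have opposite signs. From enthalpy to free energy (harmonic, 1 atm) the first reaction's barrier shifts by +14.3 and the second reaction's by +9.7 kcal/mol; 4.6 kcal/mol lies between the two steps, and the higher one is the first reaction's. The first reaction's step from enthalpy to free energy (harmonic, 1 atm), +14.3 kcal/mol, by its parts: +10.8 from translation, +5.7 from rotation, -2.2 kcal/mol from vibrations. The second reaction's step from enthalpy to free energy (harmonic, 1 atm), +9.7 kcal/mol, by its parts: +8.4 from translation, +0.9 from rotation, +0.4 kcal/mol from vibrations. From the motion of whole molecules (translation and rotation) come 7.2 kcal/mol between the two steps, and 2.6 kcal/mol of that is taken back by the vibrations; the larger of the two differences comes from the motion of whole molecules in 82 of 100 pairs of this kind in which this step leads. In this pair the two zero-point steps stand the other way round; in 67 of 100 pairs of this kind the zero-point step is the lower where a hydrogen is among the atoms whose bonds form or break; this share is counted over all pairs of the kind, and asks only which zero-point step is the lower.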